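A: Given `c1ccc2c(c1)c(C[N:8](CCC#CC(C)(C)C)C)ccc2.[CH3:4][Cl:2]>>CC(C)(C#CCC[N+:8]([CH3:4])(Cc1cccc2ccccc21)C)C.[Cl-:2]`, the forecaster thought that the lone pair on N8 should attack C4 from the back.

B: What kind of step is that?

A: In kind, the step is a substitution of halide by a tertiary amine.

B: Which atoms carry what?

A: In the substrate N8 carries a methyl group, a naphthylmethyl group and a two-carbon chain to an alkyne capped by a tert-butyl group. C4 is the carbon of the chloromethane. N8-C4 forms and C4-Cl2 breaks, so the product has four carbon groups on a positive N8, beside chloride.

B: What went into the forecaster's estimate of the barrier?

A: The forecaster reasoned that two neutral partners giving a separated pair of charges should cost energy. It thought that three carbon substituents should make N8 a better nucleophile, and that the naphthylmethyl group should help to stabilise the charge.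

B: Does anything pull the other way?

A: The forecaster judged that the groups on N8 should impose only a small penalty on attack at a methyl group.

B: And the two lengths?

A: The forecaster reasoned that chloride should have to leave to a large degree before the new bond repays the separation of charge. It expected C4-Cl2 to be clearly stretched and N8-C4 to be longer than a finished bond.

B: What stands behind the numbers?

A: OrbMol v2 (a neural network potential) supplied geometries and energies. Barriers count from the complex of both partners, as gas-phase free energy (298 K, 1 atm, low modes after Grimme), unless noted.

B: How high is the step, then?

A: The calculation assigns it a barrier of 31.8 kcal/mol, and the blind guess of 27.0 kcal/mol for the barrier turned out 4.8 kcal/mol too low. The path was followed from one initial conformer.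

B: What do the two changing bonds look like at the saddle point?

A: The charges and the Wiberg bond orders are those of GFN2-xTB. The optimised structure shows an N8-C4 bond order of 0.43 at the saddle and a C4-Cl2 bond order of 0.49.

B: And the charge on the two partners?

A: The substrate has given up charge at the saddle point, and the chloromethane has taken up charge at the saddle point.

B: Now the lengths, with the bond to chlorine.

A: The reactant side has C4-Cl2 measuring 1.79 Å at the reactant end of the path, and the saddle point has C4-Cl2 measuring 2.33 Å at the transition state. The guess of 2.38 Å for C4-Cl2 turned out 0.05 Å too long.

B: What about the bond to nitrogen?

A: The product shows N8-C4 of length 1.50 Å at the path's product end, and the saddle point shows an N8-C4 separation of 1.93 Å in the transition structure. The guess of 2.00 Å for N8-C4 ended up 0.07 Å too long. The potential approximates ωB97M-V/def2-TZVPD.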